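Take a look at what the reacting atoms carry in this reaction: `[CH2:4]=[N+:2]=[N-:9].C/[CH:5]=[CH:7]/CO>>C[C@@H:5]1[CH2:4][N:2]=[N:9][C@H:7]1CO`. On the left, C4 is a bare methylene end, with two hydrogens and the nitrogen N2 as its only neighbours. On the right, C5 carries a methyl group and one hydrogen, and C7 carries a hydroxymethyl group and one hydrogen. So each of the two alkene carbons bears one group. The carbon of the group on C7 holds the hydroxyl oxygen, one atom away from the reacting atom C7. The step drawn here, read from left to right, is a 1,3-dipolar cycloaddition of a diazo compound to an alkene.

What are the two molecules, then? The one on the left is diazomethane, a chain of three heavy atoms, C4, N2 and N9, drawn with a positive charge on N2 in the middle and a negative charge on N9 at the end. The one on the right is crotyl alcohol, with its C5-C7 double bond drawn trans.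

Which atoms meet? Read the labels across the arrow, and you find two new connections. C4-C5 is a new bond, joining the methylene end of the diazo compound to the carbon with the methyl group. N9-C7 is a new bond, joining the negatively charged end of the chain to the carbon with the hydroxymethyl group. So two bonds form, and no bond breaks. Now look at the bonds already there. C4-N2 drops to a single bond, and C5-C7 drops to a single bond. Between N2 and N9 you see a double bond drawn on both sides of the arrow.

What do you have on the right of the arrow? A neutral molecule with a five-membered ring, made of two nitrogens and three carbons, and the formal charges are gone. C4 is now a ring methylene between C5 and N2. The methyl group stays on C5 and the hydroxymethyl group stays on C7, and these two ring carbons are drawn as stereocentres. At the saddle point of this step, the reacting atoms C4, C5, C7, N9 and N2 form a ring of five atoms.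

Counted from the complex of the two partners, the energies are electronic, at B3LYP-D3(BJ)/def2-SVP in the gas phase; how far a bond has come is measured by the share made of its change in Wiberg bond order from end to end of the path. The step has a barrier of 19.1 kcal/mol and a reaction energy of -29.4 kcal/mol. The saddle point has C4-C5 at 2.21 Å (bond order 0.36) and N9-C7 at 2.37 Å (bond order 0.28). 32%: so far, on the mean, the two forming bonds have come at the saddle point; over 657 steps of the class, computed alike, the median is 34%, and the middle eight tenths run from 27% to 39%: this step lies inside that span. Of these steps the half with a reaction energy of -23.3 kcal/mol or under has its saddle points at a median of 32%, the other half at 37%: in this class the bonds have come less far at the saddle points of the more downhill steps; this step is of the more downhill half. Over 87 classes computed alike the classes' saddle points lie at a median of 27% in the most downhill third of the classes, by their median reaction energies (-107.9 kcal/mol to -31.5 kcal/mol), of 39% in the middle third and of 51% in the third at the uphill end (-9.5 kcal/mol to +39.7 kcal/mol); this step's class, at -23.3 kcal/mol, stands in the middle third; for related steps textbooks know this direction, the more downhill the earlier the saddle point, as the Hammond postulate. A next step of this step's class has 7 points to allow for around the class's median: eight of ten or more of its steps keep within that; less far the more downhill that next step is. For steps of this kind the more reliable ωB97M-V/def2-TZVP puts the reaction energy about 8 kcal/mol lower than B3LYP-D3(BJ)/def2-SVP does, which would make it about -37 kcal/mol for this step. At ωB97M-V/def2-TZVP the median reaction energy for this step's class would be about -31 kcal/mol in place of -23.3 kcal/mol.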